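`O=c1o[cH:1][cH:2][cH:6][cH:5]1.CCS[CH:8]=[CH2:3]>>CCS[C@H:8]1[C@H:1]2OC(=O)[C@H:5]([CH:6]=[CH:2]2)[CH2:3]1`

`O=c1o[cH:1][cH:2][cH:6][cH:5]1.C1CC1[CH:8]=[CH2:3]>>O=C1O[C@H:1]2[CH:2]=[CH:6][C@@H:5]1[CH2:3][C@H:8]2C1CC1`

The two reactions shown share their class: either one, taken from left to right as drawn, is a Diels-Alder reaction of a 2-pyrone with an alkene.

Both reactions start from the same pyrone, whose ring carbon C1 is bonded to the ring oxygen and whose ring carbon C5 is bonded to the carbonyl carbon. Beside it on the left-hand side stands an alkene with a methylene end, C3, and a substituted end, C8. The right-hand side of each reaction is one molecule, a bridged bicycle. It holds a six-membered ring made of carbon atoms alone, and the ester unit spans that ring as a bridge. Two new bonds are there that the left-hand side lacks: C5-C3 forms and C1-C8 forms. Three double bonds are gone: C5-C6 drops to a single bond, C2-C1 drops to a single bond and C3-C8 drops to a single bond. C6-C2 rises to a double bond, the one double bond in the new ring. The changed group is the one on C8. In the ethylthio member, sulfur joins C8 to the ethyl group; in the cyclopropyl member, a carbon of the three-membered ring is bonded to C8. On the left-hand side, the group stands on an alkene carbon, itself an atom whose bonds change. On the right-hand side it stands on a ring carbon at the end of the new C1-C8 bond, next to C1 and C3.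

A reaction energy is, for both members, the difference between the separate, relaxed molecules of the two sides, left-hand side subtracted from right-hand side; what is compared throughout is the electronic reaction energy at B3LYP-D3(BJ)/def2-SVP; the same structures, those optimised in the gas phase, are used in both media; a difference of 1.0 kcal/mol or less is too close to call; above that, the lower reaction energy is the more negative or less positive one.

Taken in the gas phase, the reaction energy is -23.9 kcal/mol in the ethylthio member's case and -25.5 kcal/mol in the cyclopropyl member's; the cyclopropyl member's reaction energy is the lower of the two, by 1.6 kcal/mol.

In a conductor-like polarizable continuum model of toluene the ethylthio member shows a reaction energy of -23.1 kcal/mol, the cyclopropyl member one of -25.0 kcal/mol: a difference of 1.9 kcal/mol, and the cyclopropyl member lies lower.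

The difference, the cyclopropyl member's reaction energy less the ethylthio member's, is what a formal exchange would cost or give: the cyclopropyl member's reaction forwards together with the ethylthio member's backwards.

The shifts from the gas phase to the conductor-like model of toluene are +0.8 kcal/mol (the ethylthio member) and +0.5 kcal/mol (the cyclopropyl member); the difference between the two changes by 0.3 kcal/mol, from -1.6 kcal/mol to -1.9 kcal/mol.

For 178 pairs from 125 reactions of the class, one reaction energy shifts by 0.5 kcal/mol and a pair's difference by 0.2 kcal/mol (median sizes); in eight pairs out of ten the difference changes by 0.4 kcal/mol at most; of 124 pairs with a lower member in the gas phase, that member is still the lower in the conductor-like model of toluene in 120, the other one in none, and the call is too close in 4; this pair is part of that count.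

On a further pair from this class, the difference in the gas phase serves as the estimate in the conductor-like model of toluene, to within 0.4 kcal/mol eight times out of ten; in 120 of the 124 ranked pairs the lower member stays the same; for a single reaction energy the median shift is 0.5 kcal/mol, two times the difference's 0.2 kcal/mol or more; the 0.4 kcal/mol reflects how the differences scatter, not how accurate the continuum model is.

This pair's own difference changes by 0.3 kcal/mol between the two settings, within the rule's 0.4 kcal/mol; in the gas phase as in the conductor-like model of toluene, the lower reaction energy belongs to the cyclopropyl member.

How often such an estimate holds was counted on some computed cases of the class; for further cases it may hold less often.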